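The problem as it is set: for the step `[H]/N=[C:1](/N)[CH3:4].C/[N:6]=[CH:9]/C>>[H]/N=[C:1](/N)[N:6](C)[CH:9](C)[CH3:4]`, how high is the barrier, and how long are C9-C4, N6-C1 and C4-C1 at the transition state? The convention is fixed at the outset: what follows is electronic energy at B3LYP-D3(BJ)/def2-SVP in the gas phase wherever nothing else is named, with each barrier counted from the separated molecules.

The solution starts from the structures as drawn. Partner A is `[H]/N=[C:1](\[CH3:4])N`, which bears C1 and C4, and partner B is `C/[CH:9]=[N:6]/C`, which bears N6 and C9. In partner A the methyl carbon C4 is attached to C1, which also carries an imino and an amino nitrogen. In partner B the nitrogen N6 is doubly bonded to C9, and each of these two atoms carries a methyl group. In the product C4 sits on C9 and N6 sits on C1. C9-C4 forms, N6-C1 forms and C4-C1 breaks, and the four reacting atoms form a ring of four at the transition state.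

What does a methyl transfer of this kind cost, and where does the methyl group stand at the saddle point? The forecaster reasoned that the migrating carbon would have to pass through a five-coordinate-like arrangement. It reasoned that the carbon-carbon bond to be broken should be strong and nonpolar, with no lone pair or empty orbital on the carbons to assist. The forecaster pictured N6 bonding to C1 early, which should weaken the bond to the methyl group and push it toward C9. The methyl group was expected to remain closer to its origin than to its destination, with the old bond stretched and the new one somewhat longer. For the height, the forecaster thought of forbidden-like exchanges of sigma bonds between carbon centres.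

For the height of the saddle point the calculation gives a 93.4 kcal/mol barrier in electronic energy above the separated molecules at B3LYP-D3(BJ)/def2-SVP in the gas phase. On that energy, the blind forecast of 62.0 kcal/mol for the barrier in electronic energy above the separated molecules at B3LYP-D3(BJ)/def2-SVP in the gas phase lies 31.4 kcal/mol under the calculated value. The decomposition shows where the cost lies: the 75.8 kcal/mol of electronic energy to distort partner A, the 9.1 kcal/mol of electronic energy to distort partner B and the electronic interaction energy of 8.5 kcal/mol between them add up to the barrier of 93.4 kcal/mol in electronic energy above the separated molecules at B3LYP-D3(BJ)/def2-SVP in the gas phase.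

The optimised saddle point has 2.31 Å for C9-C4 and 1.69 Å for N6-C1 and 2.06 Å for C4-C1 at the transition state. For the new carbon-carbon contact, the forecast of 2.25 Å for C9-C4 is 0.06 Å shorter than the calculated value and counts as a hit. The forecast of 2.05 Å for C4-C1 is 0.01 Å shorter than the calculated value and counts as a hit.

How far the bonds have changed needs a definition: by bond order is meant the Wiberg bond order in the IAO basis, by charge the IAO charge. On that scale N6-C1 has covered 54% of the way to its product bond order at the transition state, and C9-C4 has covered 23% of the way to its product bond order.

The answer: a barrier of 93.4 kcal/mol in electronic energy above the separated molecules at B3LYP-D3(BJ)/def2-SVP in the gas phase; C9-C4 at 2.31 Å and N6-C1 at 1.69 Å and C4-C1 at 2.06 Å at the transition state. For steps of this kind the more reliable ωB97M-V/def2-TZVP puts the barrier about 5 kcal/mol higher than B3LYP-D3(BJ)/def2-SVP does, which would make it about 98 kcal/mol for this step.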